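In `Fc1cccc([C@@H:2]([CH2:1][CH:6]=[CH2:8])[CH:5]=[CH2:9])c1>>Fc1cccc(/[CH:2]=[CH:5]\[CH2:9][CH2:8][CH:6]=[CH2:1])c1`, the bond to be made is C8-C9 and the bond to be broken is C1-C2. As drawn, from left to right, this step is a Cope rearrangement. The reactant is an open chain of six carbons with a carbon-carbon double bond at each end, C8-C6 on one side and C5-C9 on the other. C8 and C9 are terminal methylene carbons, and C6 and C5 each bear one hydrogen. Between the two alkene units lie C1, a methylene carbon, and C2, a stereocentre bearing one hydrogen and a fluorophenyl group with its fluorine meta to the point of attachment. C8-C9 is the new bond of the product, and it joins the two methylene ends. C8-C6 drops to a single bond and C5-C9 drops to a single bond, while C6-C1 rises to a double bond and C2-C5 rises to a double bond. C1 is now a terminal methylene carbon, and C2 is an alkene carbon, with the fluorophenyl group and C9 drawn cis across C2-C5. At the saddle point the reacting atoms form a ring of six atoms, a chair. Counted from the reactant at its lowest located minimum: electronic energies, gas phase, geometries from B3LYP-D3(BJ)/def2-SVP throughout. The barrier of this step: 31.2 kcal/mol at B3LYP-D3(BJ)/def2-SVP; 31.6 kcal/mol at B3LYP-D3(BJ)/def2-TZVP; the move, +0.4 kcal/mol. Eight of ten of the 506 steps of its class computed alike show a move between -1.0 kcal/mol and +0.7 kcal/mol, with a median of -0.3 kcal/mol: this step lies inside that span. In the median the class hardly moves, by -0.3 kcal/mol: what matters is the allowance; what carries over to a next step computed alike is the barrier at B3LYP-D3(BJ)/def2-SVP plus the class's median, with an allowance of 1.0 kcal/mol, as an estimate of the barrier at B3LYP-D3(BJ)/def2-TZVP: eight of ten or more of the counted steps lay inside. 0.4 kcal/mol is this step's miss with nothing added, 0.7 kcal/mol its miss with the median added (31.2 kcal/mol gives 30.9 kcal/mol, against 31.6 kcal/mol at B3LYP-D3(BJ)/def2-TZVP); the second is within the allowance; on this step the median added makes the miss larger, not smaller. This step is itself among the 506 steps counted. This step's barrier is better taken from ωB97M-V/def2-TZVP, which on the same geometries gives 39.3 kcal/mol.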